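`O=[C:6]([CH:8]=[N+:4]=[N-:9])[CH2:3]C1CCCC1`

The bonds to be made and broken between C3, C6, C8, N4 and N9 can be read from this scheme: `O=[C:6]([CH:8]=[N+:4]=[N-:9])[CH2:3]C1CCCC1>>[N:9]#[N:4].O=[C:6]=[CH:8][CH2:3]C1CCCC1`. The step drawn here, read from left to right, is a Wolff rearrangement.

What is the starting molecule? It is a single molecule, a diazo ketone. C6 is the carbonyl carbon: it bears a doubly bound oxygen and has two carbon neighbours, C8 and C3. C8 bears one hydrogen and is doubly bound to N4. N4 carries a formal positive charge, and N9, the end of the chain, carries a formal negative charge. C3 is a methylene carbon. Its remaining neighbour is a member of a saturated ring of five carbons, and no atom of that ring carries a label.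

What changes at the nitrogen end? C8-N4 breaks. N4 and N9 remain bound to each other and make up a separate molecule of dinitrogen, in which N4-N9 rises to a triple bond and neither atom carries a formal charge.

What changes in the carbon chain? Two things happen at C3: C3-C6 breaks and C3-C8 forms. The methylene carbon, with its ring substituent, thus has C8 as its new neighbour, and the carbon skeleton between the ring and the oxygen is rearranged. C6-C8 rises to a double bond.

What is the new molecule? It is a ketene. C6 now bears two double bonds, one to oxygen and one to C8, and C8 bears the hydrogen and C3. One molecule has become two.

Both barriers count from the reactant at its lowest located minimum, at B3LYP-D3(BJ)/def2-SVP in the gas phase, with geometries and harmonic frequencies of that level; in this class one molecule passes through the saddle point. The energy that vibrations keep at absolute zero, the zero-point energy, differs between starting point and saddle point: that difference is added. A correction of -3.5 kcal/mol leads from 43.6 kcal/mol in electronic energy to 40.1 kcal/mol with zero-point energy. Four in five of 104 counted reactions of the class show a correction from -3.9 kcal/mol to -3.3 kcal/mol, median -3.6 kcal/mol. A margin of 0.3 kcal/mol around the electronic barrier less 3.6 kcal/mol took in at least four in five of these reactions: keep it for a further reaction. Here: 40.0 kcal/mol with the median correction, 40.1 kcal/mol by the calculation: 0.1 kcal/mol apart, inside the margin. This step's electronic barrier is better taken from ωB97M-V/def2-TZVP, which on the same geometries gives 33.4 kcal/mol.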